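`Fc1ccc([C:4]#[N+:9][O-:3])cc1.FC(F)(F)[C:6]#[CH:2]>>Fc1ccc(-[c:4]2[n:9][o:3][cH:2][c:6]2C(F)(F)F)cc1`

`Fc1ccc([C:4]#[N+:9][O-:3])cc1.CS[C:6]#[CH:2]>>CS[c:6]1[c:4](-c2ccc(F)cc2)[n:9][o:3][cH:2]1`

Read from left to right, both reactions drawn here are of one class: each is a 1,3-dipolar cycloaddition of a nitrile oxide to an alkyne.

The single change between the two structures is the group on C6: a trifluoromethyl group in the trifluoromethyl member, bonded through its carbon, and a methylthio group in the methylthio member, bonded through its sulfur. Everything else in the drawings is shared. Each member starts from the same nitrile oxide, a chain of C4, N9 and O3 with a positive charge on N9 and a negative charge on O3; a para-fluorophenyl ring is attached to C4. Its partner in each member is a terminal alkyne, with C6 triple-bonded to C2 and one hydrogen on C2. Two bonds form in both members: C4-C6 joins the carbon end of the nitrile oxide to the substituted alkyne carbon, and O3-C2 joins the oxygen to the terminal alkyne carbon. No bond drawn in the reactants breaks. C4-N9 and C6-C2, both triple in the reactants, stand as ring bonds in the products. The varied group is attached directly to a reacting atom, C6, which gains a bond. Each product is an isoxazole, a five-membered ring running O3, N9, C4, C6, C2, with the hydrogen on C2 and the para-fluorophenyl ring on C4, next to the carbon that bears the varied group.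

Each structure is optimised at B3LYP-D3(BJ)/def2-SVP, and the harmonic frequencies are computed on it at the same level; either member's barrier starts from the separated molecules; the level B3LYP-D3(BJ)/def2-SVP and the gas phase apply to every barrier here; which barrier is the lower is said only for gaps over 1.0 kcal/mol; zero-point-corrected means that the zero-point energy of the harmonic vibrations is added to the electronic energy.

In electronic energy the calculation gives 6.7 kcal/mol for the trifluoromethyl member and 9.5 kcal/mol for the methylthio member; between the two lies a gap of 2.8 kcal/mol, the trifluoromethyl member being the lower.

The trifluoromethyl member comes to a barrier of 7.2 kcal/mol in the zero-point-corrected energy, the methylthio member to one of 10.0 kcal/mol; between the two lies a gap of 2.8 kcal/mol, the trifluoromethyl member being the lower.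

The barriers move by +0.5 kcal/mol for the trifluoromethyl member and by +0.5 kcal/mol for the methylthio member between electronic energy and the zero-point-corrected energy: taken as the methylthio member's barrier less the trifluoromethyl member's, the gap is +2.8 kcal/mol before the change and after, the same to the tenth.

With 182 pairs of 139 reactions of this class counted, barriers move by 0.6 kcal/mol in the median, gaps by 0.1 kcal/mol, each taken without its sign; in eight of ten pairs the gap moves by 0.3 kcal/mol at most; 99 of the pairs have a gap that is called in electronic energy: in the zero-point-corrected energy the order is kept in 97 of these, turned round in none and too close to call in 2; the count takes in this pair too.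

With a further pair of the class in view, carry the gap over from electronic energy to the zero-point-corrected energy unchanged and allow 0.3 kcal/mol, which covers eight cases of ten; the barriers themselves move at least twice as far: 0.6 kcal/mol in the median against 0.1 kcal/mol; none of these numbers says how accurate the harmonic treatment is.

For this pair the gap's move is 0.0 kcal/mol: within the 0.3 kcal/mol that covers eight cases of ten; the pair's order holds: the trifluoromethyl member has the lower barrier in electronic energy and in the zero-point-corrected energy.

How often such an estimate holds was counted on some computed cases of the class; for further cases it may hold less often.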